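The forecaster pictured one thing on seeing `[H]/[N:2]=[CH:8]\NC.N[NH:3][CH3:6]>>N[N:3]=[CH2:6].CN[CH2:8][NH2:2]`: a double hydrogen transfer through a cyclic arrangement of six atoms. Partner A is `[CH3:6][NH:3]N`, which bears N3, H6, C6 and H3, and partner B is `[H]/[N:2]=[CH:8]\NC`, which bears N2 and C8.

I check that against the drawing. H3 leaves N3 and ends on C8. H6 leaves C6 and ends on N2. So N3-H3 breaks and C6-H6 breaks, while H3-C8 forms and H6-N2 forms. C6-N3 rises to a double bond. C8-N2 drops to a single bond. I walk round the ring: N3, H3, C8, N2, H6, C6. That makes six atoms, and I commit to that count.

The forecaster reasoned that a carbon-hydrogen bond would have to stretch a long way while the ring was still forming. It concluded that this stretching would set the height of the barrier. The forecaster expected a roughly symmetric saddle point with both hydrogens about midway. It expected N3-H3 to be stretched somewhat less than H6-N2 is long.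

I keep those points in mind and turn to the calculation. The height comes first, and for that I have to fix my terms. The level is ωB97M-V/def2-TZVP//B3LYP-D3(BJ)/def2-SVP in the gas phase and the energies are given in electronic energy, unless something else is named; a barrier is counted from the separated molecules. One step of the calculation offers a barrier in electronic energy above the separated molecules at B3LYP-D3(BJ)/def2-SVP in the gas phase that comes to 47.9 kcal/mol. The figure I carry forward is a barrier in electronic energy above the separated molecules at ωB97M-V/def2-TZVP//B3LYP-D3(BJ)/def2-SVP in the gas phase that comes to 59.6 kcal/mol. The blind forecast of 34.0 kcal/mol for the barrier in electronic energy above the separated molecules at ωB97M-V/def2-TZVP//B3LYP-D3(BJ)/def2-SVP in the gas phase came out 25.6 kcal/mol too low.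

Next I want the balance between the two sides of the equation. The calculation has a reaction energy in electronic energy between the separate, relaxed molecules of the two sides at ωB97M-V/def2-TZVP//B3LYP-D3(BJ)/def2-SVP in the gas phase that comes to 5.4 kcal/mol.

What does each partner pay to reach the saddle point? The electronic distortion energy of partner B at B3LYP-D3(BJ)/def2-SVP in the gas phase, 26.7 kcal/mol, is smaller than that of partner A, 53.5 kcal/mol. Against that stands an electronic interaction energy of -32.2 kcal/mol between the two distorted partners at the transition state at B3LYP-D3(BJ)/def2-SVP in the gas phase.

Now the frontier orbitals, one pairing and then the other. The gap from the HOMO of partner B to the LUMO of partner A at B3LYP-D3(BJ)/def2-SVP, 7.6 eV, is larger than the gap from the HOMO of partner A to the LUMO of partner B at B3LYP-D3(BJ)/def2-SVP, 7.3 eV.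

I move to the geometry of the saddle point and take the bonds one by one. I begin at N2, where H6 arrives. The optimised structure has H6-N2 measuring 1.02 Å at the product end of the path and H6-N2 measuring 1.22 Å at the transition state. The forecast of 1.32 Å for H6-N2 came out 0.10 Å too long, which counts as a hit.

Next comes the nitrogen that gives up H3. Here I read N3-H3 measuring 1.02 Å at the reactant end of the path and N3-H3 measuring 1.21 Å at the transition state. The forecast of 1.28 Å for N3-H3 came out 0.07 Å too long, which counts as a hit. I set the two side by side: H6-N2 at the transition state, 1.22 Å, and N3-H3, 1.21 Å, are about the same.

The two bonds at carbon remain. At C6 the path has C6-H6 measuring 1.11 Å at the reactant end of the path and C6-H6 measuring 1.46 Å at the transition state. Across the ring at C8 I read H3-C8 measuring 1.11 Å at the product end of the path and H3-C8 measuring 1.45 Å at the transition state.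

Lengths alone leave me short of the last question, which is how far each bond has come. The charges are IAO charges and the bond orders are of Wiberg's kind, in the IAO basis, at B3LYP-D3(BJ)/def2-SVP. The two bonds between heavy atoms show C6-N3 with a bond order of 1.29 at the transition state and C8-N2 with a bond order of 1.31.

I look at the charges on two atoms of the ring, each at both ends of my comparison. For the nitrogen of the new double bond I note -0.30 e on N3 at the reactant end of the path and -0.19 e on N3 at the transition state. For the carbon that takes up H3 I note 0.13 e on C8 at the reactant end of the path and -0.01 e on C8 at the transition state.

Now the progress of the transfers, taking H6 and then H3. C6-H6 stands at 60% of its change in bond order, and H6-N2 stands at 60% of its change in bond order. H3-C8 stands at 36% of its change in bond order, and N3-H3 stands at 36% of its change in bond order. Along the path the bonds change in one stage. The four forming and breaking bonds have made 48% of their change in bond order on average at the transition state. The blind forecast that the transition state would be central holds: the saddle point is central.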